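Bonds to make in `FC(F)(F)[C:5]#[N+:2][O-:3].COC[CH:9]=[CH2:6]>>COC[C@H:9]1[C:5](C(F)(F)F)=[N:2][O:3][CH2:6]1`: C5-C9 and O3-C6, two new ones, and nothing breaks outright. As drawn, from left to right, this step is a 1,3-dipolar cycloaddition of a nitrile oxide to an alkene.

Left side, one molecule at a time. The nitrile oxide `FC(F)(F)[C:5]#[N+:2][O-:3]` is a short chain: C5 is triple-bonded to N2, and N2 is singly bonded to O3. N2 carries the formal plus charge, O3 the formal minus charge. C5 has one further substituent, the trifluoromethyl group, and no hydrogen. The alkene `COC[CH:9]=[CH2:6]` is allyl methyl ether. Its double bond is C9-C6. C6 is the methylene end, with two hydrogens and nothing else. C9 carries one hydrogen and the methoxymethyl group, whose ether oxygen stands one carbon away from C9 and holds a methyl group. Every bond inside the trifluoromethyl and methoxymethyl groups is the same on both sides of the arrow.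

Now the pairing. The carbon end of the nitrile oxide, C5, joins C9, the substituted alkene carbon. The oxygen end, O3, joins the methylene end, C6. C5-N2 drops from a triple to a double bond, and C9-C6 drops to a single bond. O3-N2 is drawn single on both sides of the arrow.

The product `COC[C@H:9]1[C:5](C(F)(F)F)=[N:2][O:3][CH2:6]1` holds one new five-membered ring and has no formal charges left. C5 keeps its trifluoromethyl group, C9 keeps its hydrogen and methoxymethyl group and is now a stereocentre, drawn as one configuration, and C6 is a ring methylene on O3.

Counted from the separated molecules: electronic energies, gas phase, geometries from B3LYP-D3(BJ)/def2-SVP throughout. 5.2 kcal/mol at B3LYP-D3(BJ)/def2-SVP, 10.2 kcal/mol at ωB97M-V/def2-TZVP: this step's barrier moves by +5.0 kcal/mol between the two. The class's own record, 1,453 steps computed alike: a median move of +4.9 kcal/mol, eight of ten from +3.8 kcal/mol to +5.7 kcal/mol: this step lies inside that span. The barrier at B3LYP-D3(BJ)/def2-SVP with the class's median added came within 1.1 kcal/mol of the barrier at ωB97M-V/def2-TZVP in eight of ten or more of these steps: allow for as much on a next step of the class. On this step itself 5.2 kcal/mol with the median added gives 10.1 kcal/mol, 0.1 kcal/mol from the 10.2 kcal/mol at ωB97M-V/def2-TZVP: within that allowance.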